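Groups on the reacting atoms first, straight off the drawing of `c1coc(-[c:4]2nc[cH:2][n:5][n:1]2)c1.COB(OC)[C:6]#[CH:9]>>COB(OC)[c:6]1[cH:2]cn[c:4](-c2ccco2)[cH:9]1.[N:5]#[N:1]`: partner A is `c1coc(-[c:4]2nc[cH:2][n:5][n:1]2)c1`, which bears N1, C2, C4 and N5, and partner B is `[CH:9]#[C:6]B(OC)OC`, which bears C6 and C9. On partner A, C4 carries the furan ring and sits between N1 and a further ring nitrogen, while C2 carries a hydrogen and has N5 as its neighbour. N1 and N5 are bonded to each other. On partner B, C6 carries the dimethoxyboryl group and C9 carries a hydrogen. The step drawn here, read from left to right, is a Diels-Alder reaction of a triazine or pyridazine with an alkyne in which dinitrogen leaves in the same kinetic step. From the saddle point the path followed at this level leads down to the aromatic ring and dinitrogen and passes the bicyclic adduct's geometry without stopping at a minimum.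

Now the bookkeeping. Two new bonds form, C4-C9 and C2-C6, and two bonds break, C4-N1 and N5-C2. N1 and N5 leave as dinitrogen, and the new ring holds C2, C4, C6 and C9, with the boron group on C6 and the furan ring on C4. The two triazine carbons differ in what they carry, and so do the two alkyne carbons. Do C4-C9 and C2-C6 form in step, or does one run ahead? Have C4-N1 and N5-C2 begun to stretch by the time the saddle point is reached? And what does it cost each partner to get into shape?

At the saddle point, with a single imaginary frequency of 520i cm-1, the optimised structure has 2.07 Å for C4-C9 and 2.14 Å for C2-C6 and 1.40 Å for C4-N1 and 1.39 Å for N5-C2 at the transition state. For comparison, the ring bonds start out with C4-N1 at 1.35 Å at the reactant end of the path and N5-C2 at 1.33 Å.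

Next, bond orders: the bond orders are of Wiberg's kind, in the IAO basis and the charges are IAO charges, at B3LYP-D3(BJ)/def2-SVP. Take the new bonds: C4-C9 has made 30% of its change in bond order at the transition state, and C2-C6 has made 27% of its change in bond order. C4-C9 and C2-C6 are about equally far along at the transition state. On the ring side, C4-N1 has made 16% of its change in bond order at the transition state, and N5-C2 has made 16% of its change in bond order. At the transition state, N5-C2 and C4-N1 are about equally far along. The four forming and breaking bonds have made 22% of their change in bond order on average at the transition state, and the transition state is early.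

What happens along the path? Along the path C4-C9 and C2-C6 change together, and along the path N5-C2 and C4-N1 change together. Between the two sets, along the path C4-N1 lags behind C4-C9, and along the path C2-C6 changes before N5-C2. The path runs in two stages through a single transition state, with no minimum between them.

Now energies: unless something else is named, barriers are counted from the complex of the two partners and given in free energy (low modes after Grimme, 1 M), in the gas phase, at ωB97M-V/def2-TZVP//B3LYP-D3(BJ)/def2-SVP. How high is the climb? It comes to a barrier of 29.5 kcal/mol in free energy (low modes after Grimme, 1 M) above the complex of the two partners at ωB97M-V/def2-TZVP//B3LYP-D3(BJ)/def2-SVP in the gas phase.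

Which partner pays for reaching that shape? The electronic distortion energy of partner B at B3LYP-D3(BJ)/def2-SVP in the gas phase, 11.4 kcal/mol, is smaller than that of partner A, 26.0 kcal/mol. The 26.0 kcal/mol of electronic energy to distort partner A, the 11.4 kcal/mol of electronic energy to distort partner B and the electronic interaction energy of -17.9 kcal/mol between them add up to the barrier of 19.5 kcal/mol in electronic energy above the separated molecules at B3LYP-D3(BJ)/def2-SVP in the gas phase.

Where does the step end? Its two ends are separated by a reaction energy of -88.7 kcal/mol in free energy (low modes after Grimme, 1 M) between the minima at the two ends of the path at ωB97M-V/def2-TZVP//B3LYP-D3(BJ)/def2-SVP in the gas phase.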